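Which bonds change in `N#CC[CH2:2][C:9]Cl>>N#CC/[CH:2]=[CH:9]\Cl`, and how high is the barrier of this step?

The bond H2-C9 has to form and the bond H2-C2 has to break, and C2-C9 rises to a double bond. As drawn, from left to right, this step is a 1,2-shift of hydrogen in a singlet carbene.

The reactant is an open chain of four carbon atoms with a cyano group at one end and C9 at the other. Read from the nitrogen, the chain runs through the cyano carbon, an unlabelled methylene carbon, then C2, then C9. C9 is the carbene carbon: it carries the chlorine atom and C2, and no hydrogen. Those two bonds are all that is drawn at C9. C2 is also a methylene carbon: it bears H2, a second hydrogen, C9 and the methylene group that links it to the cyano group. The bond C2-C9 is drawn single in the reactant, and C2 and C9 are direct neighbours. H2 is the one atom that changes its bonded partner. The chlorine atom stays on C9, the second hydrogen stays on C2, and nothing is drawn to change in the linking methylene group or the cyano group.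

The product is an open-chain alkene whose new feature is the double bond C2-C9. C9 now bears the chlorine atom and the former H2, C2 bears the second hydrogen and the linking methylene group, and as drawn that group and the chlorine atom lie on the same side of the double bond.

Both barriers count from the reactant at its lowest located minimum, at B3LYP-D3(BJ)/def2-SVP in the gas phase, with geometries and harmonic frequencies of that level; in this class one molecule passes through the saddle point. The energy that vibrations keep at absolute zero, the zero-point energy, differs between starting point and saddle point: that difference is added. In electronic energy 10.5 kcal/mol, with zero-point energy 8.6 kcal/mol: this reaction's correction comes to -1.9 kcal/mol. 117 reactions of the class are counted: their median correction is -2.0 kcal/mol, and four of five run from -2.6 kcal/mol to -1.6 kcal/mol. What to try on a further reaction of the class: take off 2.0 kcal/mol, allow a margin of 0.6 kcal/mol; at least four cases in five stayed inside that. Here: 8.5 kcal/mol with the median correction, 8.6 kcal/mol by the calculation: 0.1 kcal/mol apart, inside the margin.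

How often such an estimate holds was counted on some computed cases of the class; for further cases it may hold less often.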